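Question: how far does the barrier of this one step differ between two kinds of calculation, how does that difference stand among the steps of its class, and what allowance does it give for a next step of the class?

As drawn, the reactant `C[O:6][CH2:5][CH:3](N)[NH:8]C` is an open chain in which C3 bears an amino group, a hydrogen and the nitrogen N8 of a methylamino group, while the neighbouring methylene carbon C5 bears the oxygen O6 of a methoxy group; the product is `C[O:6][CH:3](N)[CH2:5][NH:8]C`. A carbon-nitrogen bond forms, a carbon-oxygen bond forms, a carbon-nitrogen bond breaks and a carbon-oxygen bond breaks: this step and the other members of its class, steps that start from one molecule, taken from two public data sets and computed anew, share this pattern of bonds. Of a structure only the changing bonds, and which of them have an atom in common, decide on membership; 10 non-hydrogen atoms is the largest member's size.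

The two structures are isomers. In the reactant, C3-N8 links the methylamino nitrogen to the carbon that carries the amino group, and C5-O6 links the methoxy oxygen to the methylene carbon. C3-N8 breaks and C5-O6 breaks. In the same step, C5-N8 forms and C3-O6 forms. At the saddle point the reacting atoms C3, C5, O6 and N8 form a ring of four atoms. What is new in the product are these two bonds: C3 now bears the methoxy oxygen beside its amino group and hydrogen, and C5 now bears the methylamino nitrogen and two hydrogens.

Barriers from the minimum at the reactant end of the path, in electronic energy, in the gas phase, on geometries optimised at B3LYP-D3(BJ)/def2-SVP. 82.1 kcal/mol at M06-2X/def2-TZVP, 80.3 kcal/mol at ωB97M-V/def2-TZVP: this step's barrier moves by -1.8 kcal/mol between the two. Its class, 107 steps computed alike, has a median of -2.1 kcal/mol for that change, with eight of ten from -3.6 kcal/mol to -0.8 kcal/mol: this step lies inside that span. Take the barrier at M06-2X/def2-TZVP of a next step computed alike and add the median of its class; the barrier at ωB97M-V/def2-TZVP should lie within 1.5 kcal/mol of that: eight of ten or more of the counted steps lay inside. With nothing added this step's barrier at M06-2X/def2-TZVP lies 1.8 kcal/mol from the one at ωB97M-V/def2-TZVP; the class's median brings it to 80.0 kcal/mol, which is 0.3 kcal/mol off: within the allowance. The 107 steps counted include this step.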